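Which bonds have to be broken and made between the labelled atoms in `CO[C@H:1]1[C:4](=O)[CH:2]=[C:5]1c1cccc(F)c1>>CO/[CH:1]=[C:5](/c1cccc(F)c1)[CH:2]=[C:4]=O`, and what happens to the barrier of this step between two kinds of calculation?

As drawn, from left to right, this step is an electrocyclic ring opening of a cyclobutenone to a vinylketene.

Take the reactant as drawn. Its ring has four atoms, C1, C4, C2 and C5, joined in that order, with C5 bonded back to C1. C4 is the carbonyl carbon of the ring. C1 is the ring carbon beside it that carries a methoxy group and one hydrogen, and it is the one stereocentre of the molecule. C2 carries one hydrogen and is joined to C5 by the ring's double bond. C5 carries a phenyl ring with a fluorine at its meta position.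

Now the bonds. One bond has to be broken: C4-C1, the ring bond between the carbonyl carbon and the carbon bearing the methoxy group. None has to be made between atoms that start unbonded, and the other three changes are changes of order along bonds already there. C4-C2 rises to a double bond. C5-C1 rises to a double bond. C2-C5 drops to a single bond.

What is new in the product is an open chain. At one end stands C4 as the ketene carbon, double-bonded to C2 and to its oxygen. At the other end stands C1, now a vinyl carbon bearing the methoxy group and its hydrogen, and no longer a stereocentre. Across the new C5-C1 double bond, the methoxy group and the fluorophenyl ring are drawn on opposite sides.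

On geometries from B3LYP-D3(BJ)/def2-SVP throughout: electronic energies in the gas phase, with barriers from the reactant at its lowest located minimum. At B3LYP-D3(BJ)/def2-SVP this step's barrier is 33.1 kcal/mol, at B3LYP-D3(BJ)/def2-TZVP 31.9 kcal/mol: a move by -1.2 kcal/mol. The 578 steps of its class computed alike show -1.3 kcal/mol in the median for that change, eight of ten between -2.1 kcal/mol and -0.7 kcal/mol: this step lies inside that span. The barrier at B3LYP-D3(BJ)/def2-SVP with the class's median added came within 0.8 kcal/mol of the barrier at B3LYP-D3(BJ)/def2-TZVP in eight of ten or more of these steps: allow for as much on a next step of the class. This step's own sum, 31.8 kcal/mol, misses its barrier at B3LYP-D3(BJ)/def2-TZVP by 0.1 kcal/mol: within the allowance.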